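A: Look at the two reactants as drawn, `O=[CH:6][CH2:7][CH2:3][NH2:4]` and `C[CH:3]([NH2:4])[CH2:7][CH:6]=O`. Each is a chain in which N4 is bonded to C3, C3 to C7, and C7 to the aldehyde carbon C6. The one change is the group on C3, hydrogen in one member and methyl in the other.

B: C3 is itself a reacting atom. What happens around it?

A: C3-N4 breaks, C7-C6 breaks and N4-C6 forms. Between C3 and C7 the products show a double bond. The four reacting atoms form a ring at the transition state, and the products are an alkene, `C=C` or `C=CC`, plus `NC=O`.

B: What would one expect from the structures alone?

A: The forecaster reasoned that nitrogen would draw electrons with it as it leaves C3, and that C3 would become short of electrons. It thought a methyl group there should feed density into that carbon. It also expected the methyl group to stabilise the emerging double bond. The forecaster judged that a cost from the compact ring would be outweighed. The methyl member should then have the advantage in barrier, by a moderate margin.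

B: Conventions next, please.

A: For the energies, barriers are counted from the reactant as the data set optimised it on its own; unless something else is named they are given in electronic energy, in the gas phase, at B3LYP-D3/TZVP. The energies are the RGD1 data set's own, at B3LYP-D3/TZVP; the set assigned each saddle point to its reaction with a trained classifier and reports no path followed from any of them at a DFT level; bond orders and charges are ours, at B3LYP-D3(BJ)/def2-SVP on the data set's geometries.

B: And the barriers?

A: On the two barriers: the blind forecast that the methyl member would have the lower barrier holds: the barrier in electronic energy at B3LYP-D3/TZVP in the gas phase (above the reactant as the data set optimised it on its own) for the hydrogen member, 59.2 kcal/mol, is higher than that for the methyl member, 56.7 kcal/mol. As a difference, the barrier in electronic energy at B3LYP-D3/TZVP in the gas phase (above the reactant as the data set optimised it on its own) of the methyl member lies 2.5 kcal/mol below that of the hydrogen member.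

B: Now the transition states. The change sits on C3, and I ask about its charge.

A: A word on definitions: the charges are IAO charges and the bond orders are of Wiberg's kind, in the IAO basis, at B3LYP-D3(BJ)/def2-SVP on the data set's geometries. At the substituted carbon, the charge on C3 at the transition state of the hydrogen member, -0.11 e, is more negative than that at the transition state of the methyl member, 0.05 e. At its departing neighbour, the charge on N4 at the transition state of the methyl member, -0.48 e, is more negative than that at the transition state of the hydrogen member, -0.45 e.

B: How far has C7-C6 come in each member?

A: The calculation gives two shares: C7-C6 stands at 48% of its change in bond order at the transition state of the hydrogen member, and C7-C6 stands at 43% of its change in bond order at the transition state of the methyl member.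

B: How does that bond stand against the others in the ring?

A: In one member, at the transition state of the hydrogen member, C7-C6 is less advanced than N4-C6. In the other, at the transition state of the methyl member, N4-C6 is further along than C7-C6, and at the transition state of the methyl member, C7-C6 is less advanced than C3-N4.

B: What about the remaining quantities?

A: The calculation finds that the two members are about the same in the share of its change in bond order that N4-C6 has made, the share of its change in bond order that C3-N4 has made, the charge on C6 and the charge on C7, all at the transition state. As to position, the transition state is central in both members.

B: And the products' side of the energy balance?

A: There the reaction energy in electronic energy at B3LYP-D3/TZVP in the gas phase (between the molecules of the two sides, each as the data set optimised it on its own) for the hydrogen member, 3.5 kcal/mol, and that for the methyl member, 2.8 kcal/mol, are about the same.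

B: That leaves the size of the gap.

A: On the gap between the barriers: the blind forecast of 2.0 kcal/mol for the gap by which the methyl member would lie below the other, both barriers taken in electronic energy at B3LYP-D3/TZVP in the gas phase (above the reactant as the data set optimised it on its own), came out 0.5 kcal/mol too small, which counts as a hit.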